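`C[N-:4][N+:8]#[C:5]c1ccc(F)cc1.C[C:6]#[C:9]Br>>C[n:4]1[n:8][c:5](-c2ccc(F)cc2)[c:9](Br)[c:6]1C`

`C[N-:4][N+:8]#[C:5]C(F)(F)F.C[C:6]#[C:9]Br>>C[n:4]1[n:8][c:5](C(F)(F)F)[c:9](Br)[c:6]1C`

The two reactions drawn here belong to one class: read from left to right, each is a 1,3-dipolar cycloaddition of a nitrile imine to an alkyne.

Same in both the 4-fluorophenyl member and the trifluoromethyl member: the alkyne and the reacting core of the nitrile imine. The alkyne has its triple bond between C6 and C9, with a methyl group on C6 and a bromine on C9. The nitrile imine is a chain of three atoms, N4, N8 and C5. N4 carries a methyl group and the formal negative charge, N8 carries the formal positive charge, and N8 is triple-bonded to C5.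

Two bonds form, C5-C9 and N4-C6, one at each end of the chain. None breaks as drawn: C5-N8 and C9-C6 both stay as ring bonds in the product, and N8 stays bonded to N4.

The one group that changes sits on C5, which is itself a reacting atom: it is one end of the new bond C5-C9. In the 4-fluorophenyl member, C5 carries a benzene ring, attached through the ring carbon para to the fluorine. In the trifluoromethyl member, C5 carries a carbon with three fluorines on it.

Each product is a pyrazole, a ring of five atoms: N4, N8, C5, C9 and C6. Going round the ring, N4 has its methyl group, N8 has no substituent, C5 has the varied group, C9 has the bromine and C6 has the second methyl group.

Which barrier is the lower is said only for gaps over 1.0 kcal/mol; for either member a barrier is the height above the separated molecules; every barrier below is computed at B3LYP-D3(BJ)/def2-SVP in the gas phase; one set of geometries, from B3LYP-D3(BJ)/def2-SVP, serves both kinds of energy, and the harmonic frequencies come from there too; for the free energies every molecule counts as an ideal gas at 1 atm and 298.15 K; from two separated molecules a barrier in free energy also counts the free motion that is lost when the two move as one at the saddle point, which the electronic energy leaves out.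

The barriers in electronic energy are 5.6 kcal/mol for the 4-fluorophenyl member and 6.4 kcal/mol for the trifluoromethyl member; with 0.8 kcal/mol between the two, the barriers are too close to call.

The 4-fluorophenyl member comes to a barrier of 18.2 kcal/mol in free energy, the trifluoromethyl member to one of 19.6 kcal/mol: the 4-fluorophenyl member has the lower barrier, by 1.4 kcal/mol.

The 4-fluorophenyl member's barrier moves by +12.6 kcal/mol from electronic energy to free energy, the trifluoromethyl member's by +13.2 kcal/mol; the gap, the trifluoromethyl member's barrier less the 4-fluorophenyl member's, goes from +0.8 kcal/mol to +1.4 kcal/mol: a move of 0.6 kcal/mol.

Among 59 counted pairs that 82 reactions of the class form, the same change of the kind of energy moves a barrier by 12.1 kcal/mol in the median and a pair's gap by 0.5 kcal/mol, sizes without sign; eight of ten gaps move by 0.8 kcal/mol or less; the order that is called in electronic energy, in 28 pairs, stands in free energy in 20, is turned round in none and is too close to call in 8; this pair is among those counted.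

For a further pair of this class, carry the gap over from electronic energy to free energy unchanged and allow 0.8 kcal/mol, which covers eight cases of ten; a single barrier is another matter: its median move, 12.1 kcal/mol, is at least twice the gap's, 0.5 kcal/mol; these numbers leave aside how near the harmonic treatment comes to the truth.

With 0.6 kcal/mol, the move of this pair's gap lies within the allowance of 0.8 kcal/mol; and an order that cannot be called in electronic energy is called in free energy: the lower barrier is the 4-fluorophenyl member's.

How often such an estimate holds was counted on some computed cases of the class; for further cases it may hold less often.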